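`CC(=O)N(C)c1ccccc1[C:1]1=[CH:8][C:7](=[O:6])[C:5](=[O:10])[O:2]1`

In the case discussed, C1 carries an aryl ring, and the ring carbon next to that attachment bears an amide nitrogen with a methyl group and an acetyl group. C1 also belongs to a five-membered ring that contains the oxygen O2 and the carbons C8, C7 and C5. C8 bears a hydrogen and is joined to C1 by a double bond. C7 is a ketone carbon with its oxygen O6, and C5 is the carbonyl carbon of a cyclic ester, bearing O10 and bonded to O2. The two carbonyl carbons stand side by side. The step is drawn as `CC(=O)N(C)c1ccccc1[C:1]1=[CH:8][C:7](=[O:6])[C:5](=[O:10])[O:2]1>>CC(=O)N(C)c1ccccc1[C:1]([CH:8]=[C:7]=[O:6])=[O:2].[C-:5]#[O+:10]`. Read from left to right, both O2-C5 and C5-C7 break, which frees C5 with its oxygen O10 as carbon monoxide, `[C-]#[O+]`. What remains is an open chain, `CC(=O)N(C)c1ccccc1[C:1](=[O:2])[CH:8]=[C:7]=[O:6]`, with a ketone carbon at C1, a ketene carbon at C7 and C8 between them. No pair of atoms is newly joined, and one molecule gives two. The aryl ring and the amide group are drawn alike on both sides, and C1 keeps its single bond to the aryl ring. How high is the barrier to this loss of carbon monoxide?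

No structure was relaxed in a solvent: each number there rests on single points at the gas-phase geometries and is set against the gas phase; energies are electronic, at B3LYP-D3(BJ)/def2-SVP, the barrier counted from the minimum at the reactant end of the path; 0.5 kcal/mol or less counts as about the same. The calculation finds a barrier of 28.2 kcal/mol in the gas phase. With the conductor-like model, acetonitrile raises the barrier by 3.2 kcal/mol; toluene raises it by 1.7 kcal/mol. With SMD, acetonitrile raises the barrier by 4.6 kcal/mol; toluene raises it by 2.9 kcal/mol. For acetonitrile SMD leaves the barrier 1.4 kcal/mol above the conductor-like model's, the larger of the two gaps between the models. In the drawn product chain, C8 stands between the ketone carbon C1 and the ketene carbon C7. Charges are IAO charges. The labelled atoms are the ring carbons C1, C8, C7 and C5, the ring oxygen O2 and the carbonyl oxygens O6 and O10: O2-C5 and C5-C7 break, O2-C1 and C7-C8 each rise to a double bond, C8-C1 drops to a single bond, C5-O10 is drawn double in the reactant and triple in carbon monoxide, and C7-O6 is drawn double on both sides. The labelled atoms bear about as much charge, whatever its sign, at the transition state as at the reactant end of the path. Of every 100 steps computed alike whose labelled atoms bear about as much charge, signs aside, at the transition state, acetonitrile in the conductor-like model lowers the barrier in 46, leaves it about the same in 36 and raises it in 18: this step is one of the 18 with the higher barrier; in SMD acetonitrile raises this step's barrier.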